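`CO[CH2:8][C@H:6](C#N)[O:2][CH:5]=[O:7]`

In the ester, C6 carries a cyano group and the formate oxygen O2, and the next carbon, C8, carries a methoxy group and the hydrogen H8: `CO[CH2:8][C@H:6](C#N)[O:2][CH:5]=[O:7]>>CO/[CH:8]=[CH:6]\C#N.[O:2]=[CH:5][OH:7]`. Across the arrow, C6-O2 and H8-C8 break and H8-O7 forms. C8-C6 rises to a double bond, O2-C5 rises to a double bond and C5-O7 drops to a single bond. At the transition state the reacting atoms form a ring of six atoms.

The step drawn here, read from left to right, is an ester pyrolysis (syn elimination of an acid from a carboxylic or carbonic ester).

The forecaster reasoned that C6 would take on some positive charge as C6-O2 loosens. The cyano group on C6 should resist that charge, so the loosening was expected to be harder than in a plain alkyl formate. The methoxy group on C8 was thought to disfavor slightly the negative character there. The forecaster concluded that these groups should put the barrier a little above that of a plain formate. The forecaster reasoned that trading a carbon-oxygen single bond and a carbon-hydrogen bond for a new double bond and an oxygen-hydrogen bond should cost energy. It thought that methoxy and cyano groups joined through the new double bond would steady the alkene and trim that cost. The forecaster concluded that the step should stay uphill by a trimmed amount.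

Now for the height of the climb. Unless something else is named, barriers are counted from the reactant at its lowest located minimum and given in electronic energy, in the gas phase, at ωB97M-V/def2-TZVP//B3LYP-D3(BJ)/def2-SVP. The calculation arrives at a barrier of 56.6 kcal/mol in electronic energy above the reactant at its lowest located minimum at ωB97M-V/def2-TZVP//B3LYP-D3(BJ)/def2-SVP in the gas phase. The blind forecast of 50.0 kcal/mol for the barrier in electronic energy above the reactant at its lowest located minimum at ωB97M-V/def2-TZVP//B3LYP-D3(BJ)/def2-SVP in the gas phase turned out 6.6 kcal/mol too low.

The minimum at the reactant end of the path is a second place to start counting, and from it the climb comes out as a barrier of 55.5 kcal/mol in electronic energy above the minimum at the reactant end of the path at ωB97M-V/def2-TZVP//B3LYP-D3(BJ)/def2-SVP in the gas phase.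

The choice of method comes next. One set of structures, the saddle point and the minima on both sides as optimised at B3LYP-D3(BJ)/def2-SVP, gives a barrier in electronic energy above the reactant at its lowest located minimum in the gas phase of 49.8 kcal/mol at B3LYP-D3(BJ)/def2-SVP, 52.5 kcal/mol at B3LYP/6-31G(d), 59.6 kcal/mol at M06-2X/6-311+G(d,p) and 56.6 kcal/mol at ωB97M-V/def2-TZVP. Two of these methods can be set against the one that produced the structures. With B3LYP-D3(BJ)/def2-SVP as the reference, B3LYP/6-31G(d)//B3LYP-D3(BJ)/def2-SVP gives a barrier, counted from the reactant at its lowest located minimum, that is 2.7 kcal/mol higher, in electronic energy in the gas phase. Next to that, with B3LYP-D3(BJ)/def2-SVP as the reference, M06-2X/6-311+G(d,p)//B3LYP-D3(BJ)/def2-SVP gives a barrier, counted from the reactant at its lowest located minimum, that is 9.8 kcal/mol higher, in electronic energy in the gas phase.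

Solvent comes last. For toluene, going from the gas phase to a conductor-like polarizable continuum model of toluene at B3LYP-D3(BJ)/def2-SVP, in electronic energy, moves the barrier, counted from the reactant at its lowest located minimum, by 0.5 kcal/mol: the two values count as about the same; going from the gas phase to the SMD (solvation model based on density) continuum model of toluene at B3LYP-D3(BJ)/def2-SVP, in electronic energy, moves the barrier, counted from the reactant at its lowest located minimum, by 0.2 kcal/mol: the two values count as about the same. For acetonitrile, going from the gas phase to a conductor-like polarizable continuum model of acetonitrile at B3LYP-D3(BJ)/def2-SVP, in electronic energy, moves the barrier, counted from the reactant at its lowest located minimum, by 0.9 kcal/mol: the two values count as about the same; going from the gas phase to the SMD (solvation model based on density) continuum model of acetonitrile at B3LYP-D3(BJ)/def2-SVP, in electronic energy, moves the barrier, counted from the reactant at its lowest located minimum, by 0.7 kcal/mol: the two values count as about the same.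

That leaves the question of where the step leads. The step comes to a reaction energy of 6.7 kcal/mol in electronic energy between the separate, relaxed molecules of the two sides at ωB97M-V/def2-TZVP//B3LYP-D3(BJ)/def2-SVP in the gas phase. As for the energy of the whole step, the blind forecast of 13.0 kcal/mol for the reaction energy in electronic energy between the separate, relaxed molecules of the two sides at ωB97M-V/def2-TZVP//B3LYP-D3(BJ)/def2-SVP in the gas phase turned out 6.3 kcal/mol too high. The path ends with a reaction energy of 1.8 kcal/mol in electronic energy between the minima at the two ends of the path at ωB97M-V/def2-TZVP//B3LYP-D3(BJ)/def2-SVP in the gas phase. The same path carries a reaction energy of 0.0 kcal/mol in electronic energy between the minima at the two ends of the path at B3LYP-D3(BJ)/def2-SVP in the gas phase.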